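Reading the drawing `Fc1ccc([C:2]#[N+:1][CH2-:3])cc1.c1coc(C[C:9]#[CH:5])n1>>Fc1ccc([C:2]2=[N:1][CH2:3][C:9](Cc3ncco3)=[CH:5]2)cc1` from the left, a para-fluorophenyl ring sits on C2 and two hydrogens sit on C3, while on the other molecule one hydrogen sits on C5 and a methylene group bearing an oxazole ring sits on C9.

The step drawn here, read from left to right, is a 1,3-dipolar cycloaddition of a nitrile ylide to an alkyne.

The left-hand molecule, `[CH2-:3][N+:1]#[C:2]c1ccc(F)cc1`, is a chain of three atoms, C2, N1 and C3. C2 is joined to N1 by a triple bond, N1 carries a formal positive charge, and C3 is a methylene end with a formal negative charge. The other molecule, `[CH:5]#[C:9]Cc1ncco1`, is a terminal alkyne in which C5 and C9 share a triple bond. The methylene group on C9 links it to the ring carbon that stands between the oxygen and the nitrogen of the oxazole. That oxazole is a five-membered ring.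

The product, `Fc1ccc([C:2]2=[N:1][CH2:3][C:9](Cc3ncco3)=[CH:5]2)cc1`, carries no formal charges. It holds a new five-membered ring made of four carbons and one nitrogen. Two bonds form: C2-C5 joins the carbon bearing the para-fluorophenyl ring to the hydrogen-bearing end of the alkyne, and C3-C9 joins the methylene end to the alkyne carbon bearing the side chain. The atoms of the new ring run C2, N1, C3, C9, C5. C5-C9 is a triple bond on the left and a double bond on the right. The triple bond between C2 and N1 is likewise drawn as a double bond in the product. No link between two atoms is lost outright.

Reaction energies are differences between the separate, relaxed molecules of the two sides; all energies are electronic energies in the gas phase; both levels are run on one set of geometries, from B3LYP-D3(BJ)/def2-SVP. From B3LYP-D3(BJ)/def2-SVP to B3LYP-D3(BJ)/def2-TZVP this step's reaction energy goes from -95.6 kcal/mol to -89.1 kcal/mol; the shift is +6.5 kcal/mol. Within the class, over 296 counted steps, the median shift is +5.6 kcal/mol, with eight of ten between +5.1 kcal/mol and +6.4 kcal/mol; among those counted, this step lies over that span. As to a further step of the class, add 5.6 kcal/mol to its reaction energy at B3LYP-D3(BJ)/def2-SVP to estimate the one at B3LYP-D3(BJ)/def2-TZVP, with a margin of 0.8 kcal/mol, that span's farthest reach from its median; it is the shift's spread that the margin measures: how near either level comes to the true value is another matter. Worked on this step, -95.6 kcal/mol plus 5.6 kcal/mol makes -90.0 kcal/mol, against -89.1 kcal/mol at B3LYP-D3(BJ)/def2-TZVP; the difference, 0.9 kcal/mol, is outside the margin. This step's reaction energy is better taken from ωB97M-V/def2-TZVP, which on the same geometries gives -97.6 kcal/mol.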